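Bonds first, everything else after. `[RhH2+:3]<-1<-2(<-[OH]C)(<-[CH2:2]=[CH:6]1[C@@H](/C=C\c1ccc(O)cc1)c1cc(OC)c(cc1)O)<-[P:1](c1ccccc1[P:5]2(C)C)(C)C>>[RhH+:3]<-1(<-[P:1](C)(C)c2c([P:5]1(C)C)cccc2)(<-[OH]C)[C@@H:6]([CH3:2])[C@H](c1ccc(O)c(OC)c1)/C=C\c1ccc(cc1)O` C2-H3 forms while Rh3-H3 and Rh3-C2 turn into an agostic contact. In kind, the step is an insertion of an alkene into one rhodium-hydrogen bond of a cationic dihydride. The ligands of Rh3 at the start include bis(dimethylphosphino)benzene and methanol. P1 and P5 each carry methyl groups, and the rest of the metal's shell is H3, one further hydride and the alkene C2-C6. C6 bears a carbon with two arms: a benzene ring with hydroxy and methoxy groups, and an alkenyl chain ending in a phenol ring. The alkene starts lined up with the bond from Rh3 to H3, so no turn is in the barrier. The complex bears a single positive charge overall, and no counterion was included. A neural network potential named OrbMol v2 gave the energies and structures.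

The forecast was blind: it saw the kind of step, the drawing and a short note on the start, and no number. The forecaster read a cationic trivalent metal gripped by a rigid, strongly donating pair of phosphorus atoms, with weakly held methanol and two hydrides. It pictured a four-centre slide, H3 passing from Rh3 to C2 while C6 tightened onto the metal, and it judged this transfer easy, as the cation made the alkene electrophilic and the alignment was already in place. The methyl groups on phosphorus added little crowding, but the branched secondary alkyl forming at C6 was taken to cost enough to keep the barrier from vanishing. For the energy change it weighed the new carbon-hydrogen and metal-carbon bonds against the lost metal-hydrogen bond and pi bond, and it favoured the product, though only in part, given a crowded, formally unsaturated alkyl hydride. It placed the saddle point early to midway, with H3 still bridged between metal and carbon and Rh3-H3 stretched only a little.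

Now the calculation. OrbMol v2 approximates ωB97M-V/def2-TZVPD, and a small network taught at that level on like steps corrected the electronic energies. Energies come first, then geometry. Barriers count from the starting minimum, in gas-phase electronic energy. The step takes a climb of 5.4 kcal/mol to the saddle point. One starting conformer underlies the barrier. The forecast of 7.0 kcal/mol for the barrier came out 1.6 kcal/mol too high. The second minimum sits 1.2 kcal/mol above the first, which leaves 4.2 kcal/mol for the reverse step. The guess for end minus start, -6.0 kcal/mol, ended up 7.2 kcal/mol too low. Zero-point energy is left out of the electronic energies, while a hydrogen moves in this step.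

On to the geometry. At the top of the barrier Rh3-H3 comes to 1.63 Å; it is 1.58 Å in the starting form and 1.82 Å in the final form. The guess of 1.67 Å for Rh3-H3 in the transition state turned out 0.04 Å too long. No length is given for C2-H3 in the transition structure, where the method is less certain. In the final form C2-H3 measures 1.20 Å. The drawing omits it, but at the end H3 and C2 are still held by Rh3, an agostic contact. Rh3-C2 moves from 2.26 Å through 2.24 Å at the top of the barrier to 2.31 Å. The angle Rh3-H3-C2 reads about 90° at the top of the barrier, against 69° in the starting form and 98° in the final form. Around the alkene, C6-C2 is 1.37 Å in the starting form, 1.42 Å at the top of the barrier and 1.49 Å in the final form, and Rh3-C6 passes from 2.17 Å at the top of the barrier to 2.08 Å in the final form. In the chelate, in the starting form Rh3-P1 is 2.25 Å, at the top of the barrier 2.30 Å, in the final form 2.35 Å, and Rh3-P5 goes from 2.35 Å through 2.30 Å at the top of the barrier to 2.22 Å. For the notes: forms with the ligands rearranged were not computed. This is one step of the cycle, from a complex taken as already formed.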